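Which end of this ylide bonds to which end of this alkyne, and how do the two possible pairings compare?

Let us begin with what the drawings tell us, since you can get that far with a pencil. The azomethine ylide is `C/[N+:6]([CH2-:7])=[CH:4]\C`. Its nitrogen, N6, carries a methyl group and stands between the two carbons that can react. C4 carries a methyl group and one hydrogen, while C7 is a bare methylene end. The alkyne is `c1cc(C[C:5]#[CH:8])co1`. Its carbon C5 carries a methylene group linked to a furan ring, which I will call the furylmethyl group, and C8 carries a hydrogen.

Each molecule thus brings one substituted reacting carbon and one unsubstituted reacting carbon. Two new carbon-carbon bonds must form, and the ends can be paired in two ways. On the substituted carbon at unsubstituted carbon path, C4-C8 and C7-C5 form, giving `C[C@@H:4]1[CH:8]=[C:5](Cc2ccoc2)[CH2:7][N:6]1C`. On the substituted carbon at substituted carbon path, C4-C5 and C7-C8 form, giving `C[C@@H:4]1[C:5](Cc2ccoc2)=[CH:8][CH2:7][N:6]1C`. Both products hold a ring of five atoms: N6, C4, C7 and the two alkyne carbons. In both drawings the triple bond of the alkyne has become a double bond, and the carbon-nitrogen double bond of the ylide has become a single bond.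

Now, what might one guess from these structures alone? The forecaster reasoned that the methyl group should enrich C4 and make it the more nucleophilic end. It reasoned that this end would seek the alkyne carbon with the larger empty-orbital lobe. The forecaster judged that this lobe would sit on the terminal carbon C8. The forecaster argued that pairing C4 with C5 would bring the methyl group and the furylmethyl group to the same forming bond, while pairing C4 with C8 would keep them at opposite corners of the forming ring. The forecaster expected that the substituted carbon at unsubstituted carbon path would have the lower barrier.

For the energies, unless something else is named, an energy here is an electronic energy at ωB97M-V/def2-TZVP on geometries from B3LYP-D3(BJ)/def2-SVP in the gas phase and a barrier is counted from the separated molecules. On the two barriers, the blind forecast that the substituted carbon at unsubstituted carbon path would have the lower barrier does not hold: the barrier in electronic energy above the separated molecules at ωB97M-V/def2-TZVP//B3LYP-D3(BJ)/def2-SVP in the gas phase on the substituted carbon at unsubstituted carbon path, -2.9 kcal/mol, and that on the substituted carbon at substituted carbon path, -2.6 kcal/mol, are about the same.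

Let us walk along each path to see what the new bonds are doing there. At each transition state the reacting atoms form a ring of five atoms. Before we look at the bonds one by one, keep in mind that the bond orders are of Wiberg's kind, in the IAO basis, at B3LYP-D3(BJ)/def2-SVP.

Take the pairing of C4 with C8. This joins the methyl-bearing carbon to the hydrogen-bearing carbon, and C4-C8 has made 16% of its change in bond order at the transition state of the substituted carbon at unsubstituted carbon path. The other new bond joins the methylene end to the carbon with the furylmethyl group, and C7-C5 has made 16% of its change in bond order. Comparing those two bonds, C7-C5 and C4-C8 are about equally far along at the transition state of the substituted carbon at unsubstituted carbon path.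

Now swap the ends of the alkyne. The methyl-bearing carbon meets the carbon with the furylmethyl group, and C4-C5 has made 15% of its change in bond order at the transition state of the substituted carbon at substituted carbon path. The methylene end meets the hydrogen-bearing carbon, and C7-C8 has made 17% of its change in bond order. Here again, C7-C8 and C4-C5 are about equally far along at the transition state of the substituted carbon at substituted carbon path.

How wide is the gap between the two barriers? In the calculation, the barrier in electronic energy above the separated molecules at ωB97M-V/def2-TZVP//B3LYP-D3(BJ)/def2-SVP in the gas phase of the substituted carbon at substituted carbon path and that of the substituted carbon at unsubstituted carbon path lie 0.3 kcal/mol apart, which counts as about the same. For the choice of pairing, the substituted carbon at unsubstituted carbon path and the substituted carbon at substituted carbon path lie too close to name a winner.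

What can we say of the two transition states side by side? Where do they stand on their paths? The transition state is early in both paths. Setting the new bonds of one path beside those of the other, the two paths are about the same in the mean share of their change in bond order that the two forming bonds have made and the synchronicity, all at the transition state.

Now turn to the products drawn above. For the two reactions, the reaction energy in electronic energy between the separate, relaxed molecules of the two sides at ωB97M-V/def2-TZVP//B3LYP-D3(BJ)/def2-SVP in the gas phase on the substituted carbon at unsubstituted carbon path, -93.0 kcal/mol, and that on the substituted carbon at substituted carbon path, -93.5 kcal/mol, are about the same. Lastly, for the energies taken straight from the geometry step, the barrier in electronic energy above the separated molecules at B3LYP-D3(BJ)/def2-SVP in the gas phase on the substituted carbon at unsubstituted carbon path, -5.2 kcal/mol, and that on the substituted carbon at substituted carbon path, -5.1 kcal/mol, are about the same.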